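Two bonds have to be made in `C/[C:1](C1CCCC1)=[S+:5]\[O-:9].FC(F)(F)[C:4]#[CH:7]>>C[C@:1]1(C2CCCC2)[S:5][O:9][C:4](C(F)(F)F)=[CH:7]1`: C1-C7 and O9-C4. Nothing breaks outright. C1-S5 drops to a single bond, and C7-C4, a triple bond as drawn, drops to a double bond. What stands on these atoms? C1 carries the methyl group and the cyclopentyl ring, C4 carries the trifluoromethyl group, and C7 carries the terminal hydrogen. S5 and O9 stay bonded to each other, and the product holds a five-membered ring of C1, S5, O9, C4 and C7. As drawn, from left to right, this step is a 1,3-dipolar cycloaddition of a sulfine (a thiocarbonyl oxide) to an alkyne.

What has to be known before any barrier can be read? Where the geometries come from. The saddle point and the minima on both sides were optimised at B3LYP-D3(BJ)/def2-SVP in the gas phase, and every other level here is a single point on those geometries. At the saddle point the reacting atoms form a ring of five atoms. Three questions stand open. How high is this saddle point at the geometry's own level? What do the other levels give for it? And how far does each of them differ from that figure?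

As a convention for what comes, unless something else is named, an energy here is an electronic energy at B3LYP-D3(BJ)/def2-SVP in the gas phase, and a barrier is counted from the separated molecules. For this step the calculation finds a barrier in electronic energy above the separated molecules at B3LYP-D3(BJ)/def2-SVP in the gas phase that comes to 11.6 kcal/mol.

What becomes of that figure when the basis set changes on the same geometries? A single point yields a barrier in electronic energy above the separated molecules at B3LYP-D3(BJ)/def2-TZVP//B3LYP-D3(BJ)/def2-SVP in the gas phase that comes to 19.8 kcal/mol. Now the other functional, one basis set after the other. One single point brings a barrier in electronic energy above the separated molecules at M06-2X/6-31G(d)//B3LYP-D3(BJ)/def2-SVP in the gas phase that comes to 14.1 kcal/mol. The next brings a barrier in electronic energy above the separated molecules at M06-2X/6-311+G(d,p)//B3LYP-D3(BJ)/def2-SVP in the gas phase that comes to 16.2 kcal/mol.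

A sceptic also asks about the two ends of the step, taken level by level. What separates the relaxed molecules of the left side from the relaxed product? The geometry's own level yields a reaction energy of -65.9 kcal/mol in electronic energy between the separate, relaxed molecules of the two sides at B3LYP-D3(BJ)/def2-SVP in the gas phase. The single point with the other basis set brings a reaction energy of -47.0 kcal/mol in electronic energy between the separate, relaxed molecules of the two sides at B3LYP-D3(BJ)/def2-TZVP//B3LYP-D3(BJ)/def2-SVP in the gas phase. The other functional then supplies a reaction energy of -70.2 kcal/mol in electronic energy between the separate, relaxed molecules of the two sides at M06-2X/6-31G(d)//B3LYP-D3(BJ)/def2-SVP in the gas phase. Its second basis set supplies a reaction energy of -64.3 kcal/mol in electronic energy between the separate, relaxed molecules of the two sides at M06-2X/6-311+G(d,p)//B3LYP-D3(BJ)/def2-SVP in the gas phase.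

That leaves the last question, how far each single point stands from the geometry's own level for this one barrier. Going from B3LYP-D3(BJ)/def2-SVP to B3LYP-D3(BJ)/def2-TZVP//B3LYP-D3(BJ)/def2-SVP, in electronic energy in the gas phase, raises the barrier, counted from the separated molecules, by 8.1 kcal/mol. Next, going from B3LYP-D3(BJ)/def2-SVP to M06-2X/6-31G(d)//B3LYP-D3(BJ)/def2-SVP, in electronic energy in the gas phase, raises the barrier, counted from the separated molecules, by 2.4 kcal/mol. And going from B3LYP-D3(BJ)/def2-SVP to M06-2X/6-311+G(d,p)//B3LYP-D3(BJ)/def2-SVP, in electronic energy in the gas phase, raises the barrier, counted from the separated molecules, by 4.6 kcal/mol. Outside that comparison, ωB97M-V/def2-TZVP, which benchmarks usually find more accurate, gives this step a barrier of 21.2 kcal/mol and a reaction energy of -54.9 kcal/mol on the same geometries.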